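Which bonds have to be made and broken on the way through `O=c1o[cH:3][c:6](C(F)(F)F)[cH:9][cH:7]1.COB(OC)[C:1]#[CH:5]>>COB(OC)[C:1]1=[CH:5][C@@H:3]2OC(=O)[C@H:7]1[CH:9]=[C:6]2C(F)(F)F`?

The step drawn here, read from left to right, is a Diels-Alder reaction of a 2-pyrone with an alkyne.

Two bonds form, C7-C1 and C3-C5, and none breaks.

What are the two molecules? The pyrone is a six-membered ring of five carbons and one oxygen. Read in order, the ring runs from the ring oxygen through C3, C6, C9 and C7 to the carbonyl carbon, which closes back onto the ring oxygen. Its partner is an alkyne of two carbons, with a triple bond between C1 and C5.

What sits at the reacting atoms? C3 and C7 each carry one hydrogen; C3 is bonded to the ring oxygen and C7 to the carbonyl carbon. C5 carries one hydrogen, and C1 carries a boron atom with two methoxy groups. The trifluoromethyl group stands on C6, an atom that forms no new bond.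

Which other bonds change as drawn? With alternating bonds written into the pyrone, C7-C9 and C6-C3 are double and C9-C6 is single. In the product, C7-C9 drops to a single bond, C6-C3 drops to a single bond, and C9-C6 rises to a double bond. The triple bond C1-C5 becomes a double bond.

What is the shape of the product? C3 and C7 are now each bonded to four atoms, and both are drawn as stereocentres. Three bridges of two atoms join them: C5 and C1, C6 and C9, and the ring oxygen with the carbonyl carbon.

No structure was relaxed in a solvent model: each such model acts on the gas-phase geometries as they are; barriers are heights above the separated molecules; the level is B3LYP-D3(BJ)/def2-SVP throughout, and the kind of energy is electronic.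

From the gas phase to a conductor-like polarizable continuum model of acetonitrile this step's barrier goes from 13.2 kcal/mol to 15.1 kcal/mol; the shift with the change of medium is +1.9 kcal/mol.

Across the 389 steps counted in this class, the shift of the barrier has +1.3 kcal/mol as its median and +0.4 kcal/mol to +2.2 kcal/mol as the span of eight in ten; this step is one of the counted; it lies within that span.

When a further step of the class is taken up, the barrier in the conductor-like model of acetonitrile is estimated as the one in the gas phase plus 1.3 kcal/mol, the margin being 0.9 kcal/mol, the span's greatest distance from the median; what the margin covers is the shift's spread among the counted steps, not a model's error; more than half of the median shift is margin here (0.9 kcal/mol of 1.3 kcal/mol): the direction carries to a further step, the size much less so.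

This step's barrier by the rule is 13.2 kcal/mol plus 1.3 kcal/mol, which is 14.5 kcal/mol; computed in the conductor-like model of acetonitrile, the barrier is 15.1 kcal/mol; the gap, 0.6 kcal/mol, lies inside the margin; had nothing been added, 1.9 kcal/mol would lie between the two.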